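`[CH:4]#[CH:1].Brc1ccc(O[BH:6]Oc2ccc(Br)cc2)cc1>>Brc1ccc(O[B:6](Oc2ccc(Br)cc2)[CH:4]=[CH2:1])cc1`

`[CH:4]#[CH:1].C1CC1O[BH:6]OC1CC1>>C1CC1O[B:6](OC1CC1)[CH:4]=[CH2:1]`

The two reactions drawn here belong to one class: read from left to right, each is a hydroboration of an alkyne by a free monomeric borane, boron and hydrogen adding to one side over four centres.

The 4-bromophenyl member and the cyclopropyl member both start from the same alkyne, ethyne, with its two carbons labelled C4 and C1. Both use a borane with the same frame: boron B6 carries one hydrogen, H6, and two oxygens, and each oxygen carries one organic group. The bond changes are the same in both reactions. C4-B6 forms, C1-H6 forms, and B6-H6 breaks, which makes two bonds formed and one broken. C4-C1 is drawn as a triple bond on the left and as a double bond on the right.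

The one thing changed is the group on the two oxygens, and each borane carries two copies of it. In the 4-bromophenyl member, each oxygen holds a benzene ring with a bromine at the position opposite the oxygen. In the cyclopropyl member, each oxygen holds a three-membered carbon ring, joined through one of its carbons. Each group is bonded to an oxygen and that oxygen is bonded to B6, so the group stands one atom away from B6, on an atom that keeps all its bonds.

The products are ethenyl boron compounds. B6 holds C4, C4 is double-bonded to C1, the former H6 sits on C1, and both oxygens stay on B6 with their groups.

A barrier means, for both members, the height above the separated molecules; the numbers compared are barriers at B3LYP-D3(BJ)/def2-SVP in the gas phase; gaps of 1.0 kcal/mol or less are left uncalled; no structure is optimised anew for the other kind of energy: geometries and harmonic frequencies are those of B3LYP-D3(BJ)/def2-SVP; 298.15 K and 1 atm, ideal gas, are the conditions of the free energies; two freely moving molecules have become one body at the saddle point, which trades translation and rotation for vibration, and the free energy counts this trade where the electronic energy does not.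

The 4-bromophenyl member's barrier stands at 21.8 kcal/mol and the cyclopropyl member's at 29.6 kcal/mol in electronic energy; the 4-bromophenyl member's is the lower by 7.8 kcal/mol.

For the 4-bromophenyl member the barrier in free energy is 33.3 kcal/mol, for the cyclopropyl member it is 40.9 kcal/mol; the gap is 7.6 kcal/mol, and the lower barrier is the 4-bromophenyl member's.

Between electronic energy and free energy the two barriers move by +11.5 kcal/mol (the 4-bromophenyl member) and +11.3 kcal/mol (the cyclopropyl member); taken as the cyclopropyl member's barrier less the 4-bromophenyl member's, the gap is +7.8 kcal/mol in electronic energy and +7.6 kcal/mol in free energy, a move of 0.2 kcal/mol.

Over 37 counted pairs, made of 43 reactions of this class, a gap moves by 0.6 kcal/mol in the median where a barrier moves by 12.0 kcal/mol (sizes alone), and by 1.3 kcal/mol or less in eight pairs of ten; the order that is called in electronic energy, in 30 pairs, stands in free energy in 30, is turned round in none and is too close to call in none; the count takes in this pair too.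

Turning to a further pair of the class, the gap in electronic energy carries over to free energy as it is, within 1.3 kcal/mol in eight cases of ten; the barriers themselves move at least twice as far: 12.0 kcal/mol in the median against 0.6 kcal/mol; none of these numbers says how accurate the harmonic treatment is.

This pair's gap moves by 0.2 kcal/mol, within the allowance of 1.3 kcal/mol; the pair's order holds: the 4-bromophenyl member has the lower barrier in electronic energy and in free energy.

How often such an estimate holds was counted on some computed cases of the class; for further cases it may hold less often.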